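Look at the molecule before you think about any energy. In `CC[N:3]([CH:4]=[O:1])[CH3:6]` the nitrogen N3 carries three groups: an ethyl group, a methyl group whose carbon is C6, and a formyl group whose carbon is C4. C4 holds the hydrogen H4 and is doubly bonded to the oxygen O1. One of the methyl hydrogens is H6.

What has to happen to reach the products? Read them off: `[O+:1]#[C-:4]`, `CC[N:3]=[CH2:6]` and `[H][H]`. The formyl carbon leaves the nitrogen, so N3-C4 breaks. It also gives up its hydrogen, so C4-H4 breaks. On the methyl side C6-H6 breaks. The two freed hydrogens find each other, and H6-H4 forms. C4-O1 rises to the triple bond of carbon monoxide. N3-C6 rises to a double bond, and that gives you the imine fragment with its ethyl group untouched.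

How are these atoms arranged at the saddle point? Count them: H4, C4, N3, C6 and H6. At the saddle point the reacting atoms form a ring of five atoms, and O1 hangs outside it on C4.

Now the questions. How high is the barrier for splitting one molecule into three? And how much does that number move when the saddle point and the minima on both sides are kept as they are and only the level is changed? You need a convention for that: barriers are counted from the minimum at the reactant end of the path; unless something else is named they are given in electronic energy, in the gas phase, at B3LYP-D3(BJ)/def2-SVP.

Start with the barriers. According to the calculation, with the saddle point and the minima on both sides kept as optimised at B3LYP-D3(BJ)/def2-SVP, the barrier in electronic energy above the minimum at the reactant end of the path in the gas phase comes to 90.7 kcal/mol at B3LYP/def2-SVP, 92.2 kcal/mol at M06-2X/def2-TZVP and 89.3 kcal/mol at B3LYP-D3(BJ)/def2-SVP.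

What about the energy of the whole step? At the geometry's own level the calculation gives a reaction energy of 57.3 kcal/mol in electronic energy between the minima at the two ends of the path at B3LYP-D3(BJ)/def2-SVP in the gas phase. Taking the dispersion term away, you find a reaction energy of 55.9 kcal/mol in electronic energy between the minima at the two ends of the path at B3LYP/def2-SVP//B3LYP-D3(BJ)/def2-SVP in the gas phase. With the other functional and basis set you find a reaction energy of 50.4 kcal/mol in electronic energy between the minima at the two ends of the path at M06-2X/def2-TZVP//B3LYP-D3(BJ)/def2-SVP in the gas phase.

Now the shifts of the barrier against the geometry's own level, in the same order. As for the dispersion term, at B3LYP-D3(BJ)/def2-SVP, in electronic energy, the D3(BJ) dispersion term lowers the barrier, counted from the minimum at the reactant end of the path, by 1.4 kcal/mol. As for the change of functional and basis set, going from B3LYP-D3(BJ)/def2-SVP to M06-2X/def2-TZVP//B3LYP-D3(BJ)/def2-SVP, in electronic energy in the gas phase, raises the barrier, counted from the minimum at the reactant end of the path, by 2.9 kcal/mol.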